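Question: in the reaction `Cl[C:4]#[N+:7][O-:6].CCN(C)[C:8]#[N:2]>>CCN(C)[c:8]1[o:6][n:7][c:4](Cl)[n:2]1`, which bonds change between which atoms, and what can be said of the barrier of this step?

Answer: chlorine sits on C4, the carbon of `[O-:6][N+:7]#[C:4]Cl`, and C4 is joined by a triple bond to N7. N7 carries a formal positive charge and bears O6, which carries a formal negative charge. In `CCN(C)[C:8]#[N:2]`, the nitrile carbon C8 is joined by a triple bond to the terminal nitrogen N2. C8 also bears an amine nitrogen, and that nitrogen carries one ethyl group and one methyl group. The step drawn here, read from left to right, is a 1,3-dipolar cycloaddition of a nitrile oxide to a nitrile.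

The chain of C4, N7 and O6 has C4 and O6 as its two ends, and the nitrile offers N2 and C8 as its two ends. C4 pairs with N2, and O6 pairs with C8. Two bonds form: C4-N2 and O6-C8. C4-N7 drops to a double bond, and N2-C8 drops to a double bond. The bonds to chlorine and to the amine nitrogen stay in place. At the saddle point the reacting atoms form a ring of five atoms: C4, N7, O6, C8 and N2.

The product `CCN(C)[c:8]1[n:2][c:4](Cl)[n:7][o:6]1` is a 1,2,4-oxadiazole, with a new five-membered ring in which O6 links N7 to C8 and N2 links C8 to C4. The formal charges on N7 and O6 are gone, C4 bears chlorine, and C8 bears the amine nitrogen with its ethyl and methyl groups.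

The geometries come from B3LYP-D3(BJ)/def2-SVP; the barriers, electronic energies in the gas phase, count from the separated molecules. From B3LYP-D3(BJ)/def2-SVP to ωB97M-V/def2-TZVP this step's barrier goes from 5.0 kcal/mol to 8.8 kcal/mol: by +3.8 kcal/mol. Its class, 63 steps computed alike, has a median of +3.8 kcal/mol for that change, with eight of ten from +3.1 kcal/mol to +4.5 kcal/mol: this step lies inside that span. Add the class's median to a barrier at B3LYP-D3(BJ)/def2-SVP: in eight of ten or more of these steps the sum lay within 0.7 kcal/mol of the barrier at ωB97M-V/def2-TZVP; on a next step of the class allow for as much. On this step itself 5.0 kcal/mol with the median added gives 8.8 kcal/mol, 0.0 kcal/mol from the 8.8 kcal/mol at ωB97M-V/def2-TZVP: within that allowance; taken as it is, the barrier at B3LYP-D3(BJ)/def2-SVP misses that at ωB97M-V/def2-TZVP by 3.8 kcal/mol; this step is one of the 63 steps counted.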